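`C=[C:1]([CH:2]=O)/[CH:7]=[CH:5]\O`

Student: What does a methyl group on C7, in place of hydrogen, do to the barrier of this formyl shift?

Let us read the drawn structures. The hydrogen member is `C=[C:1]([CH:2]=O)/[CH:7]=[CH:5]\O>>C=[C:1]=[CH:7][CH:5](O)[CH:2]=O`, the methyl member `C=[C:1]([CH:2]=O)/[C:7](C)=[CH:5]\O>>C=[C:1]=[C:7](C)[CH:5](O)[CH:2]=O`. In each reactant C1 carries a methylene group and the formyl carbon C2, C7 stands between C1 and C5, and C5 carries the hydroxyl group. In each product the formyl carbon C2 is bonded to C5. Between the two pictures C1-C2 breaks and C2-C5 forms. The reacting atoms form a ring of four atoms at the transition state. The group that varies sits on C7, an atom that takes part in neither of these two bonds but is the direct neighbour of both C1 and C5.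

A forecaster who saw only the structures reasoned as follows. The forecaster pictured the three carbons C1, C7 and C5 as an allyl-like unit at the transition state. It reasoned that a methyl group on the middle atom would give only weak electronic help, and that this help would be offset by a like stabilisation of the reactant alkene. The forecaster thought that the methyl group would occupy the space close to C7 that the formyl carbon needs. It therefore expected the hydrogen member to have the lower barrier, with a gap that should be small.

Before any energy, the convention: what follows is electronic energy at B3LYP-D3/TZVP in the gas phase wherever nothing else is named, with each barrier counted from the reactant as the data set optimised it on its own. The energies are the RGD1 data set's own, at B3LYP-D3/TZVP; the set assigned each saddle point to its reaction with a trained classifier and reports no path followed from any of them at a DFT level; bond orders and charges are ours, at B3LYP-D3(BJ)/def2-SVP on the data set's geometries. On which member comes out below: the blind forecast that the hydrogen member would have the lower barrier does not hold: the barrier in electronic energy at B3LYP-D3/TZVP in the gas phase (above the reactant as the data set optimised it on its own) for the methyl member, 67.6 kcal/mol, is lower than that for the hydrogen member, 75.6 kcal/mol. As for the size of the gap, the blind forecast of 1.5 kcal/mol for the gap by which the hydrogen member would lie below the other, both barriers taken in electronic energy at B3LYP-D3/TZVP in the gas phase (above the reactant as the data set optimised it on its own), came out 9.5 kcal/mol too large. From one member to the other, the barrier in electronic energy at B3LYP-D3/TZVP in the gas phase (above the reactant as the data set optimised it on its own) of the methyl member lies 8.0 kcal/mol below that of the hydrogen member.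

Now the two transition states, bond by bond. The bond that breaks, C1-C2, is taken up here: C1-C2 at the transition state of the hydrogen member, 2.09 Å, is longer than that bond at the transition state of the methyl member, 2.05 Å. For the bond that forms to C5, C2-C5 at the transition state of the hydrogen member, 2.08 Å, is longer than C5-C2 at the transition state of the methyl member, 2.03 Å. Within the hydrogen member, C2-C5 at the transition state of the hydrogen member, 2.08 Å, and C1-C2, 2.09 Å, are about the same. Within the methyl member, C5-C2 at the transition state of the methyl member, 2.03 Å, and C1-C2, 2.05 Å, are about the same.

How far have the bonds changed? A word on the measure: bond orders are Wiberg bond orders in the IAO basis, at B3LYP-D3(BJ)/def2-SVP on the data set's geometries. In the hydrogen member's ring, at the transition state of the hydrogen member, C1-C2 is further along than C2-C5. The methyl member has its own entry: at the transition state of the methyl member, C1-C2 is further along than C5-C2. On the average share, the mean share of their change in bond order that the two forming and breaking bonds have made at the transition state of the hydrogen member, 50%, and that at the transition state of the methyl member, 51%, are about the same, and the transition state is central in both members. On how evenly the bonds change, the synchronicity at the transition state of the methyl member, 0.79, is larger than that at the transition state of the hydrogen member, 0.71.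

What remains is the energy of the product side, where the reaction energy in electronic energy at B3LYP-D3/TZVP in the gas phase (between the molecules of the two sides, each as the data set optimised it on its own) for the methyl member, 15.0 kcal/mol, is lower than that for the hydrogen member, 20.6 kcal/mol.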